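Which bonds have to be made and broken, named by their atom labels, in `CC[C@]1(C)C[C@@H:1]2[CH:2]=[N:3][C@@:5]1(C(=O)OC)[N:8]=[N:6]2>>CC[C@]1(C)C[CH:1]=[CH:2][N:3]=[C:5]1C(=O)OC.[N:6]#[N:8]`? As drawn, from left to right, this step is a retro-Diels-Alder loss of dinitrogen from the bridged adduct of an azine and an alkene or allene.

Two bonds break, C5-N8 and N6-C1, and these are the two links between the nitrogen pair and the carbon skeleton.

What does the reactant consist of? It is a bicyclic molecule with C1 and C5 as bridgeheads. Three bridges of two atoms each join them: N6 and N8, double-bonded to each other; C2 and N3, double-bonded to each other; and a methylene group with a quaternary carbon, the methylene group on C1 and the quaternary carbon on C5.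

What sits at the reacting atoms? C1 and C2 bear one hydrogen each, and C5 bears the methyl ester group. The quaternary carbon beside C5 bears a methyl and an ethyl group.

What is new on the product side? N8-N6 rises to a triple bond, and this pair is the dinitrogen molecule. C2-N3 drops to a single bond, C1-C2 rises to a double bond and C5-N3 rises to a double bond. One six-membered ring now takes the place of the bicyclic skeleton, and C1 and C5 each bear no nitrogen beyond the N3 of that ring, which is bonded to C5 alone among the two.

B3LYP-D3(BJ)/def2-SVP, gas phase, for energies, geometries and harmonic frequencies alike; in this class one molecule passes through the saddle point, and both barriers count from the reactant at its lowest located minimum. A barrier with zero-point energy is the electronic barrier plus the change in the energy that vibrations retain at absolute zero. In electronic energy the barrier is 5.4 kcal/mol, with zero-point energy 3.7 kcal/mol: this step's correction comes to -1.7 kcal/mol. 562 of this class's steps give a median correction of -1.9 kcal/mol; their middle four fifths span -2.0 kcal/mol to -1.7 kcal/mol; the step told here lies at the upper end of that range. Taking 1.9 kcal/mol off the electronic barrier of each of these steps gave the one with zero-point energy to within 0.2 kcal/mol in at least four cases in five: the margin to keep. On this step the rule predicts 3.5 kcal/mol, the calculation finds 3.7 kcal/mol, 0.2 kcal/mol away, inside the margin.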